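A: How much does it cost to open this ring: `CO[C@@H:9]1[CH2:5][CH:3]=[N:2]1>>CO/[CH:9]=[N:2]/[CH:3]=[CH2:5]`?

B: Read the drawing first. What changes between the two sides?

A: The step drawn here, read from left to right, is a four-electron ring opening of a 1-azetine. The reactant has a four-membered ring, and the methoxy group stands on C9. The product is an open chain with the methoxy group still on C9. C5-C9 breaks, C5-C3 rises to a double bond, N2-C9 rises to a double bond, and C3-N2 drops to a single bond.

B: Do these changes run as a single event, or does the path pass through separate stages?

A: Along the path the bonds change in one stage.

B: Then take the breaking bond. How long has C5-C9 become by the saddle point?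

A: In the calculation the bond runs from a C5-C9 distance of 1.57 Å at the reactant end of the path to a C5-C9 distance of 2.04 Å at the transition state.

B: And how far has it come in bonding terms? What about the other three bonds?

A: For these questions, by bond order is meant the Wiberg bond order in the IAO basis, by charge the IAO charge, at B3LYP-D3(BJ)/def2-SVP. In those terms, C5-C9 has made 45% of its change in bond order at the transition state. The saddle point shows a bond order of 1.32 for C5-C3, a bond order of 1.23 for N2-C9 and a bond order of 1.60 for C3-N2.

B: Which end of the breaking bond takes up electrons as it opens, C5 or C9?

A: The charges are -0.32 e on C5 at the reactant end of the path and -0.40 e on C5 at the transition state. Beside them stand 0.20 e on C9 at the reactant end of the path and 0.22 e on C9 at the transition state.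

B: Where does the saddle point lie between reactant and product, and is it a genuine saddle?

A: The saddle point is central. The optimised structure has a single imaginary frequency of 642i cm-1.

B: Back to the opening question, then. How high is the climb?

A: Barriers are counted from the reactant at its lowest located minimum; unless something else is named they are given in electronic energy, in the gas phase, at ωB97M-V/def2-TZVP//B3LYP-D3(BJ)/def2-SVP. The calculation gives a barrier of 24.7 kcal/mol in electronic energy above the reactant at its lowest located minimum at ωB97M-V/def2-TZVP//B3LYP-D3(BJ)/def2-SVP in the gas phase.

B: And where does the step end?

A: It ends with a reaction energy of -15.3 kcal/mol in electronic energy between the separate, relaxed molecules of the two sides at ωB97M-V/def2-TZVP//B3LYP-D3(BJ)/def2-SVP in the gas phase.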